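What did the forecaster have in hand? Two drawn molecules, the product, the bonds that change, the level of theory and the medium. It had no energy, no length and no bond order from any calculation. The reaction is `C[C:6]1([OH:4])C[CH2:9]1.O=C[CH:3]=[O:7]>>C[C:6](C[CH2:9][CH:3](C=O)[OH:7])=[O:4]`, and partner A is `C[C:6]1([OH:4])C[CH2:9]1`, which bears O4, H4, C6 and C9, and partner B is `O=C[CH:3]=[O:7]`, which bears C3 and O7.

The drawings alone tell this. In partner A a three-membered ring carries a methyl group and a hydroxyl group on C6. In the product that ring is gone. C6-C9 breaks, and C9-C3 forms as the link to the other molecule. O4-H4 breaks, and O7-H4 forms on the oxygen of the aldehyde group. C6-O4 rises to a double bond, and C3-O7 drops to a single bond. The reacting atoms C9, C3, O7, H4, O4 and C6 can close a ring of six.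

How high would the barrier be? The forecaster reasoned that a carbon-carbon single bond has to give way with no catalyst at hand. It expected the climb to exceed that of an ordinary ene reaction for that reason. How long would the new bonds be at the saddle point? The forecaster pictured C9-C3 as still long there. It thought that H4 would stand roughly midway between the two oxygen atoms. Where on the path would the saddle point lie? The forecaster reasoned that the opening of the small ring and the new ketone group should pull it toward the reactant side. It judged that incomplete bond formation and an advanced proton transfer should leave the transition state central.

What has to be known next is the geometry. For the new carbon-carbon link, the optimised saddle point has C9-C3 at 2.20 Å at the transition state, against C9-C3 at 1.53 Å at the product end of the path. The blind forecast of 2.15 Å for C9-C3 at the transition state is 0.05 Å shorter than the calculated value and counts as a hit. Where does the proton stand? On the receiving side the calculation finds O7-H4 at 1.31 Å. As to that distance, the forecast of 1.25 Å for O7-H4 is 0.06 Å shorter than the calculated value and counts as a hit. The two bonds that give way complete the ring of six: the same structure shows C6-C9 at 1.96 Å and O4-H4 at 1.11 Å.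

Lengths alone do not say how far each bond has changed, and a scale is needed. Here the charges are IAO charges and the bond orders are of Wiberg's kind, in the IAO basis, at B3LYP-D3(BJ)/def2-SVP. On that scale C9-C3 has covered 41% of the way to its product bond order at the transition state, and O7-H4 has covered 38% of the way to its product bond order. For the breaking bonds, C6-C9 has covered 56% of the way to its product bond order, while O4-H4 has covered 39% of the way to its product bond order. How evenly do the four move? The analysis yields a synchronicity of 0.91 at the transition state, and on average the four forming and breaking bonds stand at 43% of their change in bond order at the transition state. On the place of the saddle point along the path: the blind forecast that the transition state would be central holds: the transition state is central.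

Does charge pass between the molecules? In the computed structure partner A has given up 0.29 e of charge at the transition state. Which pair of frontier orbitals lies closer is settled as well: the gap from the HOMO of partner B to the LUMO of partner A at B3LYP-D3(BJ)/def2-SVP, 8.7 eV, is larger than the gap from the HOMO of partner A to the LUMO of partner B at B3LYP-D3(BJ)/def2-SVP, 3.7 eV.

Only now does the height come into question, and a convention must be fixed: the level is M06-2X/def2-TZVP//B3LYP-D3(BJ)/def2-SVP in the gas phase and the energies are given in electronic energy, unless something else is named; a barrier is counted from the separated molecules. What does it cost to bring each molecule into shape? The 44.5 kcal/mol of electronic energy to distort partner A, the 10.2 kcal/mol of electronic energy to distort partner B and the electronic interaction energy of -40.6 kcal/mol between them add up to the barrier of 14.1 kcal/mol in electronic energy above the separated molecules at B3LYP-D3(BJ)/def2-SVP in the gas phase. What remains is the height of the climb itself, which comes out as a barrier of 21.0 kcal/mol in electronic energy above the separated molecules at M06-2X/def2-TZVP//B3LYP-D3(BJ)/def2-SVP in the gas phase. The blind forecast of 31.0 kcal/mol for the barrier in electronic energy above the separated molecules at M06-2X/def2-TZVP//B3LYP-D3(BJ)/def2-SVP in the gas phase lies 10.0 kcal/mol over the calculated value.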